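`C[C:8]([CH:7]=[CH2:2])=[CH2:3].N#C[C:1]#[C:9]C#N>>C[C:8]1=[CH:7][CH2:2][C:1](C#N)=[C:9](C#N)[CH2:3]1`

`FC(F)(F)[C:8]([CH:7]=[CH2:2])=[CH2:3].N#C[C:1]#[C:9]C#N>>N#C[C:1]1=[C:9](C#N)[CH2:3][C:8](C(F)(F)F)=[CH:7][CH2:2]1`

Read from left to right, both reactions drawn here are of one class: each is a Diels-Alder reaction with an alkyne as the dienophile.

What stays the same in both reactions is the alkyne and the four-carbon frame of the diene. The alkyne is a chain of four carbons with a nitrogen at each end: C1 and C9 are joined by the triple bond, and each carries one cyano group. The diene runs C2, C7, C8, C3, with double bonds C2-C7 and C8-C3 and a single bond C7-C8 between them. C2 and C3 are its two methylene ends, and they are the atoms that reach the alkyne. Two bonds form, C2-C1 and C3-C9, and no bond breaks outright. In the same step C2-C7 drops to a single bond, C8-C3 drops to a single bond, C7-C8 rises to a double bond and C1-C9 drops to a double bond. The one change sits on C8: the methyl member carries a methyl group there, the trifluoromethyl member a trifluoromethyl group. C8 takes no new bond itself, but it is bonded directly to C3, which does. Each product is a six-membered ring with double bonds C7-C8 and C1-C9, methylene carbons at C2 and C3, a cyano group on each of C1 and C9, and the member's group still on C8.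

Both kinds of energy are computed on one set of geometries, optimised at B3LYP-D3(BJ)/def2-SVP, with the harmonic frequencies from there; all barriers here come from one level, B3LYP-D3(BJ)/def2-SVP, in the gas phase; a barrier means, for both members, the height above the separated molecules; a gap is called only where it is larger than 1.0 kcal/mol; a zero-point-corrected energy holds the electronic energy and the zero-point energy of the harmonic vibrations.

For the methyl member the barrier in electronic energy is 10.8 kcal/mol, for the trifluoromethyl member it is 12.1 kcal/mol; the methyl member's is the lower by 1.3 kcal/mol.

In the zero-point-corrected energy, the methyl member has a barrier of 11.5 kcal/mol and the trifluoromethyl member one of 12.8 kcal/mol, a gap of 1.3 kcal/mol with the methyl member as the lower.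

Going from electronic energy to the zero-point-corrected energy, the barrier of the methyl member moves by +0.7 kcal/mol, that of the trifluoromethyl member by +0.7 kcal/mol; the gap, the trifluoromethyl member's barrier less the methyl member's, stays at +1.3 kcal/mol: unchanged to the tenth.

Across 67 counted pairs of 89 reactions in this class, a gap moves by 0.1 kcal/mol in the median where a barrier moves by 1.1 kcal/mol (sizes alone), and by 0.3 kcal/mol or less in eight pairs of ten; among the 44 pairs with a called gap in electronic energy the order is the same in the zero-point-corrected energy for 44, the other way round for none and too close to call for none; this pair is one of those counted.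

If a further pair of this class is in question, the gap in electronic energy carries over to the zero-point-corrected energy as it is, within 0.3 kcal/mol in eight cases of ten; the barriers themselves move at least twice as far: 1.1 kcal/mol in the median against 0.1 kcal/mol; how true the harmonic treatment is lies outside these numbers.

This pair's gap moves by 0.0 kcal/mol, within the allowance of 0.3 kcal/mol; the methyl member has the lower barrier in electronic energy and in the zero-point-corrected energy alike: the order holds.

How often such an estimate holds was counted on some computed cases of the class; for further cases it may hold less often.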